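`COC(OC)[C@@H:3](C)[C:5](=O)[CH:4]=[N+:1]=[N-:2]`

Which of the bonds C3-C4, C3-C5 and C4-N1 have to be made, and which broken, in `COC(OC)[C@@H:3](C)[C:5](=O)[CH:4]=[N+:1]=[N-:2]>>COC(OC)[C@@H:3](C)[CH:4]=[C:5]=O.[N:1]#[N:2]`? As drawn, from left to right, this step is a Wolff rearrangement.

Start on the left, where you have a single molecule, `COC(OC)[C@@H:3](C)[C:5](=O)[CH:4]=[N+:1]=[N-:2]`, an open chain. Look at C5: it is a ketone carbon, with a double bond to its oxygen and two carbon neighbours, C3 and C4. What sits on C3? A hydrogen, a methyl group and a dimethoxymethyl group, which is a carbon bearing two methoxy groups and one hydrogen. C3 is drawn as a stereocentre, and you will find it drawn as one on the right as well. And what sits on C4? One hydrogen and the diazo unit. N1 carries a formal plus charge and N2 a formal minus charge, and C4-N1 and N1-N2 are both drawn as double bonds.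

Now answer the opening question by comparing the labels on both sides. One bond forms: C3-C4. Two bonds break: C3-C5 and C4-N1. C5-C4 rises to a double bond. N1-N2, drawn double on the left, is drawn triple on the right. Notice that all of this happens in one step, which takes one molecule to two.

What is new on the right? There is dinitrogen, `[N:1]#[N:2]`, made of N1 and N2, and there is the ketene `COC(OC)[C@@H:3](C)[CH:4]=[C:5]=O`. In the ketene, C4 bears its hydrogen and the new neighbour C3, while C5 bears two double bonds, one to C4 and one to oxygen. Neither molecule carries a formal charge.

Counted from the reactant at its lowest located minimum; in this class one molecule passes through the saddle point; all at B3LYP-D3(BJ)/def2-SVP, geometries and harmonic frequencies too, as an ideal gas at 298.15 K and 1 atm. From electronic to Gibbs free energy a barrier adds three changes: zero-point energy, thermal enthalpy, and entropy times minus the temperature. This reaction's barrier: 43.4 kcal/mol in electronic energy, 38.1 kcal/mol in free energy; the correction is -5.3 kcal/mol. One molecule keeps its translation and nearly all its rotation: the entropy term alone comes to -2.4 kcal/mol. 104 reactions counted for the class: a median correction of -4.9 kcal/mol, four in five between -5.6 kcal/mol and -3.6 kcal/mol; here it lies inside that range. Taking 4.9 kcal/mol off the electronic barrier of each of these reactions gave the one in free energy to within 1.3 kcal/mol in at least four cases in five: the margin to keep. Here: 38.5 kcal/mol with the median correction, 38.1 kcal/mol by the calculation: 0.4 kcal/mol apart, inside the margin. This step's electronic barrier is better taken from ωB97M-V/def2-TZVP, which on the same geometries gives 32.8 kcal/mol.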